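Notes to self on `CS(=O)(=O)[N:8]=[N+:3]=[N-:4].Brc1ccc(C[C:1]#[CH:5])cc1>>CS(=O)(=O)[n:8]1[n:3][n:4][c:1](Cc2ccc(Br)cc2)[cH:5]1`.

On first seeing these structures the forecaster reasoned that the sulfonyl group on N8 would pull down the empty orbital of the azide.

As drawn, from left to right, this step is a 1,3-dipolar cycloaddition of an azide to an alkyne.

Partner A is `CS(=O)(=O)[N:8]=[N+:3]=[N-:4]`, which bears N3, N4 and N8, and partner B is `[CH:5]#[C:1]Cc1ccc(Br)cc1`, which bears C1 and C5.

Before any number, I read the drawing. Partner A is a chain of three nitrogens, N8, N3 and N4, with N8 joined to sulfur. Partner B ends in a carbon-carbon triple bond between C1 and C5. C5 carries the hydrogen, and C1 carries the methylene that leads to the bromophenyl ring. Two bonds form, N8-C5 and N4-C1. The product as drawn holds a five-membered ring of three nitrogens and two carbons.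

The forecaster expected the filled orbital of partner B to donate into the empty orbital of partner A. It mistakenly expected the empty orbital to have its larger lobe on N8, when in an azide that lobe is on the terminal nitrogen, N4, and it expected the filled orbital to have its larger lobe on C5. The forecaster concluded that N8-C5 should be the shorter forming bond at the transition state, with N4-C1 the longer. It pictured both forming bonds as long next to their final ring values. The forecaster judged that little rehybridization would have happened by then, and that the transition state would stand early on the path. For the barrier, the forecaster assumed an unactivated alkyne and an electron-poor azide. It reasoned that the barrier should lie somewhat below that of a plain alkyl azide with a plain alkyne. The forecaster argued that bending both linear partners would still have to be paid for.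

Now the calculation, geometry before energy. The thing to check ahead of any distance is the saddle itself, and here it carries a single imaginary frequency of 441i cm-1.

At the sulfonyl nitrogen the optimised structure has N8-C5 measuring 2.16 Å at the transition state. The forecast of 2.15 Å for N8-C5 was 0.01 Å too short, which counts as a hit.

On the carbon bearing the benzyl side, the same structure has N4-C1 measuring 2.22 Å. The forecast of 2.30 Å for N4-C1 was 0.08 Å too long, which counts as a hit.

For scale, the closed ring has N8-C5 measuring 1.37 Å at the product end of the path and N4-C1 measuring 1.37 Å.

Distances alone leave open how far the bonding has come, and for that I need bond orders. The bond orders are of Wiberg's kind, in the IAO basis and the charges are IAO charges, at B3LYP-D3(BJ)/def2-SVP. In those terms the saddle point has an N8-C5 bond order of 0.29 at the transition state and an N4-C1 bond order of 0.29. Among the bonds already present in the two molecules, the same point has an N3-N4 bond order of 2.17 and a C5-C1 bond order of 2.53. On average the two forming bonds stand at 23% of their change in bond order. The blind forecast that the transition state would be early holds: this is an early transition state.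

Energies next, with their convention: barriers are counted from the separated molecules; unless something else is named they are given in electronic energy, in the gas phase, at ωB97M-V/def2-TZVP//B3LYP-D3(BJ)/def2-SVP.

What does it cost to bring each molecule into its shape at the saddle point? The electronic distortion energy of partner A at B3LYP-D3(BJ)/def2-SVP in the gas phase, 24.7 kcal/mol, is larger than that of partner B, 8.3 kcal/mol. Against that cost stands an electronic interaction energy of -18.7 kcal/mol between the two distorted partners at the transition state at B3LYP-D3(BJ)/def2-SVP in the gas phase.

Then the frontier orbitals, one molecule at a time. Partner A has the HOMO of partner A at -8.2 eV at B3LYP-D3(BJ)/def2-SVP and the LUMO of partner A at -2.1 eV at B3LYP-D3(BJ)/def2-SVP. Partner B has the HOMO of partner B at -6.6 eV at B3LYP-D3(BJ)/def2-SVP and the LUMO of partner B at -0.7 eV at B3LYP-D3(BJ)/def2-SVP. Pairing them across the two molecules, the gap from the HOMO of partner A to the LUMO of partner B at B3LYP-D3(BJ)/def2-SVP, 7.5 eV, is larger than the gap from the HOMO of partner B to the LUMO of partner A at B3LYP-D3(BJ)/def2-SVP, 4.5 eV.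

Which way has charge moved at the saddle point? Partner A has taken up 0.05 e of charge at the transition state, and partner B has given up 0.05 e of charge at the transition state.

Across the whole arrow, from the two molecules to the ring, the calculation arrives at a reaction energy of -66.9 kcal/mol in electronic energy between the separate, relaxed molecules of the two sides at ωB97M-V/def2-TZVP//B3LYP-D3(BJ)/def2-SVP in the gas phase.

The last thing to pin down is the climb to the saddle point, which I want on all the methods at hand.

With the saddle point and the minima on both sides kept as optimised at B3LYP-D3(BJ)/def2-SVP, the barrier in electronic energy above the separated molecules in the gas phase comes to 14.4 kcal/mol at B3LYP-D3(BJ)/def2-SVP, 17.8 kcal/mol at B3LYP-D3(BJ)/def2-TZVP, 14.7 kcal/mol at PBE0-D3(BJ)/def2-SVP, 17.5 kcal/mol at PBE0-D3(BJ)/def2-TZVP and 20.3 kcal/mol at ωB97M-V/def2-TZVP.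

The blind forecast of 24.0 kcal/mol for the barrier in electronic energy above the separated molecules at ωB97M-V/def2-TZVP//B3LYP-D3(BJ)/def2-SVP in the gas phase was 3.7 kcal/mol too high.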